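The vinyl member: `C=C/[CH:2]=[N+:5](/C)[O-:7].C1[CH:4]=[CH:6]1>>C=C[C@@H:2]1[N:5](C)[O:7][C@H:6]2C[C@@H:4]12`. The cyclopropyl member: `C/[N+:5]([O-:7])=[CH:2]/C1CC1.C1[CH:4]=[CH:6]1>>C[N:5]1[O:7][C@@H:6]2C[C@@H:4]2[C@H:2]1C1CC1`. The two reactions drawn here belong to one class: read from left to right, each is a 1,3-dipolar cycloaddition of a nitrone to an alkene.

Both members share the same alkene, cyclopropene, a three-membered ring in which a double bond joins C4 and C6 and a methylene carbon bridges them. Both also share the core of the nitrone: C2 is double-bonded to N5, N5 carries a methyl group and a formal positive charge, and O7 is bonded to N5 and carries a formal negative charge. In each reaction two bonds form, C2-C4 and O7-C6. C2-N5 drops to a single bond, and C4-C6 drops to a single bond. No drawn bond breaks, and the formal charges on N5 and O7 disappear. The one group that is changed sits directly on C2, an atom that receives a new bond. In the vinyl member this group is a vinyl group; in the cyclopropyl member it is a cyclopropyl ring, attached through one of its carbons. Each group stays intact as drawn. Each product is a bicycle: a five-membered ring of C2, N5, O7, C6 and C4 shares C4-C6 with the three-membered ring of the former alkene. N5 keeps its methyl group, and C2 keeps the vinyl or cyclopropyl group.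

Both members' barriers are counted from the separated molecules; each structure is optimised at B3LYP-D3(BJ)/def2-SVP, and the harmonic frequencies are computed on it at the same level; at 1.0 kcal/mol or less a gap counts as too close to call; the barriers are told at B3LYP-D3(BJ)/def2-SVP, in the gas phase, all of them; to get the zero-point-corrected energy, the harmonic vibrations' zero-point energy is added to the electronic energy. In electronic energy the barrier is 5.5 kcal/mol for the vinyl member and 3.7 kcal/mol for the cyclopropyl member; the cyclopropyl member's is the lower by 1.8 kcal/mol. The vinyl member's barrier stands at 6.8 kcal/mol and the cyclopropyl member's at 5.1 kcal/mol in the zero-point-corrected energy: the cyclopropyl member has the lower one, by 1.7 kcal/mol. Going from electronic energy to the zero-point-corrected energy, the barrier of the vinyl member moves by +1.3 kcal/mol, that of the cyclopropyl member by +1.4 kcal/mol; the gap between the two, counted as the cyclopropyl member's barrier less the vinyl member's, changes from -1.8 kcal/mol to -1.7 kcal/mol, by 0.1 kcal/mol. Among 161 counted pairs that 208 reactions of the class form, by size, the median move is 1.6 kcal/mol for a barrier and 0.2 kcal/mol for a gap, and eight gaps of ten move by 0.4 kcal/mol or less; the order that is called in electronic energy, in 97 pairs, stands in the zero-point-corrected energy in 88, is turned round in none and is too close to call in 9; this pair is among those counted. With a further pair of the class in view, carry the gap over from electronic energy to the zero-point-corrected energy unchanged and allow 0.4 kcal/mol, which covers eight cases of ten; a single barrier is another matter: its median move, 1.6 kcal/mol, is at least twice the gap's, 0.2 kcal/mol; these numbers leave aside how near the harmonic treatment comes to the truth. This pair's own move of the gap, 0.1 kcal/mol, lies within the 0.4 kcal/mol of eight in ten; the order of the two holds, with the cyclopropyl member the lower in electronic energy as in the zero-point-corrected energy.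

How often such an estimate holds was counted on some computed cases of the class; for further cases it may hold less often.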